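One bond has to form and two have to break in `C[C:1](C)(c1ccncc1)[C:6](=[O:8])[N-:4][Br:5]>>C[C:1](C)(c1ccncc1)[N:4]=[C:6]=[O:8].[Br-:5]`: C1-N4 forms, C1-C6 breaks and N4-Br5 breaks. The step drawn here, read from left to right, is a Hofmann rearrangement of an N-haloamide anion to an isocyanate and a halide ion.

Start with the left-hand side. C1 is a quaternary carbon: it carries two methyl groups, the pyridine ring and the carbonyl carbon C6. The ring is joined to C1 through the ring carbon opposite the ring nitrogen. C6 holds a double bond to O8 and a single bond to N4. N4 carries the bromine Br5 and the negative charge, so the starting material is an anion.

Now the right-hand side. N4 stands between C1 and C6, which gives it two carbon neighbours, and C6 stands between N4 and O8. C6-N4 rises to a double bond. The two methyl groups and the ring stay on C1, so C1 trades one partner for another: C6 goes, N4 comes. Br5 leaves as bromide and takes the negative charge with it, and the organic product carries no formal charge.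

One word on the terms before going along the path. Throughout, energies are given in electronic energy at B3LYP-D3(BJ)/ma-def2-SVP (with p functions on hydrogen) in a conductor-like polarizable continuum model of water and a barrier is counted from the minimum at the reactant end of the path, unless something else is named; the geometries were optimised in that medium too. Here by bond order is meant the Wiberg bond order in the IAO basis. The path runs in one stage.

Take the atoms C1, C6, N4 and Br5 on the computed path: 25% of the way along the stretch of the path in which the bonds change, the electronic energy at B3LYP-D3(BJ)/ma-def2-SVP (with p functions on hydrogen) in a conductor-like polarizable continuum model of water lies 13.6 kcal/mol above the minimum at the reactant end of the path; C1-N4 measures 2.30 Å (bond order 0.13), C1-C6 measures 1.78 Å (0.60), N4-Br5 measures 2.41 Å (0.53). Where does the transition state lie? The transition state is reached at 32% of the stretch of the path in which the bonds change. In the calculation, the climb to it comes out as a barrier of 14.8 kcal/mol above the minimum at the reactant end of the path, in electronic energy at B3LYP-D3(BJ)/ma-def2-SVP (with p functions on hydrogen) in a conductor-like polarizable continuum model of water. Beside that stands a barrier of 20.9 kcal/mol above the minimum at the reactant end of the path, in electronic energy at ωB97M-V/def2-TZVP//B3LYP-D3(BJ)/ma-def2-SVP (with p functions on hydrogen) in a conductor-like polarizable continuum model of water.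

How far have the bonds come at that saddle point? Judged by how far the bond changes have come at the transition state, 43% on average (under 40% early, over 60% late), the transition state is central; the per cent of the stretch says where it lies on the way, which is another measure. And which has come further there, N4-Br5 or C1-N4? N4-Br5 is further along than C1-N4 at the transition state.

Do the bonds change together or one after the other? Along the path N4-Br5 changes before C1-N4, and along the path C1-N4 lags behind C1-C6. Bond by bond, N4-Br5 is half changed at 28% of the stretch of the path in which the bonds change, C1-C6 is half changed at 32% of that stretch, and C1-N4 is half changed at 60% of that stretch.

C1-N4 is the one bond on the drawn path that forms. Look at it again beside C1-C6 and N4-Br5: 75% of the way along the stretch of the path in which the bonds change, the electronic energy at B3LYP-D3(BJ)/ma-def2-SVP (with p functions on hydrogen) in a conductor-like polarizable continuum model of water lies 13.6 kcal/mol below the minimum at the reactant end of the path; C1-N4 measures 1.73 Å (bond order 0.68), C1-C6 measures 2.20 Å (0.08), N4-Br5 measures 3.05 Å (0.01). From the point at 75% of that stretch the energy has 32.3 kcal/mol yet to fall to the minimum at the product end of the path. The step as a whole comes with a reaction energy that comes to -45.9 kcal/mol between the minima at the two ends of the path, in electronic energy at B3LYP-D3(BJ)/ma-def2-SVP (with p functions on hydrogen) in a conductor-like polarizable continuum model of water.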